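The bonds to make and break, labelled on `CC(=O)O/[CH:8]=[CH:4]/[CH:3]=[CH2:6].FC(F)[CH:7]=[O:5]>>CC(=O)O[C@@H:8]1[CH:4]=[CH:3][CH2:6][O:5][C@@H:7]1C(F)F`, come first. C8-C7 forms and C6-O5 forms, and those are the two new bonds. The drawing shows no bond cut outright, but the old double bonds get reshuffled: C7-O5 drops to a single bond, C8-C4 drops to a single bond, C3-C6 drops to a single bond, and C4-C3 rises to a double bond.

As drawn, from left to right, this step is a hetero-Diels-Alder reaction of a diene with a heterodienophile.

One partner supplies the four-carbon chain C8, C4, C3, C6, with the ester oxygen on C8. The other supplies C7 and O5, the carbon-oxygen double bond of an aldehyde that carries a difluoromethyl group. The new ring in the product has six members: C8, C4, C3, C6, O5 and C7. The ester group stays on C8 and the difluoromethyl group stays on C7, so those two substituted carbons end up as neighbours in the ring.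

As somebody who makes molecules, I want to know two things here. How high is the barrier, and how much energy comes back once the ring is closed? A third question comes with any computed result: how much do those numbers depend on the level used?

The saddle point and the minima on both sides were optimised at B3LYP-D3(BJ)/def2-SVP, and every other level here is a single point on those same structures. At the saddle point the reacting atoms form a ring of six atoms, in an endo arrangement.

What follows is electronic energy at B3LYP-D3(BJ)/def2-SVP in the gas phase, with each barrier counted from the separated molecules, wherever nothing else is named. The calculation gives a barrier that comes to 12.9 kcal/mol in electronic energy above the separated molecules at B3LYP-D3(BJ)/def2-SVP in the gas phase. The whole step carries a -31.8 kcal/mol reaction energy in electronic energy between the separate, relaxed molecules of the two sides at B3LYP-D3(BJ)/def2-SVP in the gas phase.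

At B3LYP-D3(BJ)/def2-SVP, in electronic energy, the D3(BJ) dispersion term lowers the barrier, counted from the separated molecules, by 8.9 kcal/mol.

Now take that term away and keep the basis set. That leaves a barrier that comes to 21.8 kcal/mol in electronic energy above the separated molecules at B3LYP/def2-SVP//B3LYP-D3(BJ)/def2-SVP in the gas phase. For the whole step there is a -24.6 kcal/mol reaction energy in electronic energy between the separate, relaxed molecules of the two sides at B3LYP/def2-SVP//B3LYP-D3(BJ)/def2-SVP in the gas phase.

The next swap is the basis set alone. What do the two numbers come to then? Here we have a barrier that comes to 21.6 kcal/mol in electronic energy above the separated molecules at B3LYP/6-31G(d)//B3LYP-D3(BJ)/def2-SVP in the gas phase. The whole step shows a -24.7 kcal/mol reaction energy in electronic energy between the separate, relaxed molecules of the two sides at B3LYP/6-31G(d)//B3LYP-D3(BJ)/def2-SVP in the gas phase. With B3LYP-D3(BJ)/def2-SVP as the reference, B3LYP/6-31G(d)//B3LYP-D3(BJ)/def2-SVP gives a barrier, counted from the separated molecules, that is 8.7 kcal/mol higher, in electronic energy in the gas phase.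

The last swap returns to the first basis set and brings in a different functional. What do the barrier and the reaction energy come to there? This time there is a barrier that comes to 16.8 kcal/mol in electronic energy above the separated molecules at ωB97X-D/def2-SVP//B3LYP-D3(BJ)/def2-SVP in the gas phase. The whole step then has a -37.4 kcal/mol reaction energy in electronic energy between the separate, relaxed molecules of the two sides at ωB97X-D/def2-SVP//B3LYP-D3(BJ)/def2-SVP in the gas phase. With B3LYP-D3(BJ)/def2-SVP as the reference, ωB97X-D/def2-SVP//B3LYP-D3(BJ)/def2-SVP gives a barrier, counted from the separated molecules, that is 3.9 kcal/mol higher, in electronic energy in the gas phase.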